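The question: for `C[CH:8]=[C:9]=O.FC(F)(F)[CH:2]=[O:5]>>C[C@@H:8]1[C:9](=O)[O:5][C@H:2]1C(F)(F)F`, how high is the barrier, how long are the two forming bonds at the transition state, and where on the path does that transition state lie?

The forecaster could see the structures, the bonds that change, the level, the medium and the question; it could see no number of the calculation. Partner A is `C[CH:8]=[C:9]=O`, which bears C8 and C9, and partner B is `[O:5]=[CH:2]C(F)(F)F`, which bears C2 and O5. Partner A has a methyl group on C8, and C8 is doubly bonded to C9, which carries a doubly bonded oxygen. Partner B has a trifluoromethyl group on C2, and C2 is doubly bonded to O5. In the step C8-C2 and C9-O5 form, while C8-C9 and C2-O5 each drop to a single bond. The product as drawn is a four-membered ring.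

From these structures the forecaster reasoned that C9 should be an electrophilic centre open to attack by an oxygen lone pair, and that C8 should carry the nucleophilic density of the carbon-carbon double bond. It reasoned that the trifluoromethyl group should make C2 a much stronger electrophile than an ordinary aldehyde carbon, and that the methyl group should help C8 a little. The forecaster thought that the trifluoromethyl group should drain density from O5 and hold back the contact of O5 with C9. It expected the two partial bonds to be of comparable length. It expected C9-O5 to be somewhat the shorter of the two because that contact should be geometrically favoured in the approach. For the barrier, the forecaster reasoned that joining two molecules into one should add a large entropic penalty to the free energy, and that the trifluoromethyl group should lower the electronic part. It guessed a barrier from the balance of the two. It concluded that the transition state should be central because both bonds should be only partly formed and the ring should still be open.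

Now the calculation, and the energies come first. Energies are given in free energy (low modes after Grimme, 1 atm) at ωB97M-V/def2-TZVP//B3LYP-D3(BJ)/def2-SVP in the gas phase, unless something else is named, and a barrier is counted from the separated molecules. In the calculation, the path has a single stage. The overall balance of the step is a -22.5 kcal/mol reaction energy in free energy (low modes after Grimme, 1 atm) between the separate, relaxed molecules of the two sides at ωB97M-V/def2-TZVP//B3LYP-D3(BJ)/def2-SVP in the gas phase. What does a continuum medium do to the climb? Going from the gas phase to the SMD (solvation model based on density) continuum model of acetonitrile at B3LYP-D3(BJ)/def2-SVP, in electronic energy, moves the barrier, counted from the separated molecules, by 0.8 kcal/mol, which counts as about the same. For the height of the climb itself, with the saddle point and the minima on both sides kept as optimised at B3LYP-D3(BJ)/def2-SVP, the barrier in free energy (low modes after Grimme, 1 atm) above the separated molecules in the gas phase comes to 30.1 kcal/mol at B3LYP-D3(BJ)/def2-SVP, 32.8 kcal/mol at B3LYP-D3(BJ)/def2-TZVP, 31.1 kcal/mol at M06-2X/6-31G(d), 34.1 kcal/mol at ωB97X-D/6-311+G(d,p) and 32.6 kcal/mol at ωB97M-V/def2-TZVP. The blind forecast of 29.0 kcal/mol for the barrier in free energy (low modes after Grimme, 1 atm) above the separated molecules at ωB97M-V/def2-TZVP//B3LYP-D3(BJ)/def2-SVP in the gas phase lies 3.6 kcal/mol under the calculated value.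

Next come the frontier orbitals of the two molecules. On one side stand the HOMO of partner A at -6.2 eV at B3LYP-D3(BJ)/def2-SVP and the LUMO of partner A at -1.0 eV at B3LYP-D3(BJ)/def2-SVP. On the other side stand the HOMO of partner B at -8.3 eV at B3LYP-D3(BJ)/def2-SVP and the LUMO of partner B at -2.2 eV at B3LYP-D3(BJ)/def2-SVP. Pairing these orbitals across the two molecules, the gap from the HOMO of partner B to the LUMO of partner A at B3LYP-D3(BJ)/def2-SVP, 7.3 eV, is larger than the gap from the HOMO of partner A to the LUMO of partner B at B3LYP-D3(BJ)/def2-SVP, 4.1 eV.

Now the geometry of the saddle point. The optimised structure has C8-C2 measuring 2.03 Å at the transition state. The forecast of 2.25 Å for C8-C2 is 0.22 Å longer than the calculated value. For the second new contact, the saddle point has C9-O5 measuring 2.10 Å. The forecast of 1.95 Å for C9-O5 is 0.15 Å shorter than the calculated value and counts as a hit. The guess that C9-O5 would be the shorter of the two forming bonds, however, does not hold. For comparison, the ring offers C8-C2 measuring 1.54 Å at the product end of the path and C9-O5 measuring 1.38 Å.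

What remains is the electronic state of the saddle point and the distance its bonds have covered. Bond orders are Wiberg bond orders in the IAO basis and charges are IAO charges, at B3LYP-D3(BJ)/def2-SVP. Partner A has given up 0.27 e of charge at the transition state, and partner B has taken up 0.27 e of charge at the transition state. In partner B the oxygen end runs from a charge of -0.32 e on O5 at the reactant end of the path to a charge of -0.50 e on O5 at the transition state. The carbon of that partner starts with a charge of 0.22 e on C2 at the reactant end of the path and reaches a charge of 0.17 e on C2 at the transition state. In partner A the methyl-bearing end starts with a charge of -0.35 e on C8 at the reactant end of the path and reaches a charge of -0.26 e on C8 at the transition state. Its central carbon starts with a charge of 0.41 e on C9 at the reactant end of the path and reaches a charge of 0.50 e on C9 at the transition state.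

The forming bonds appear in the optimised structure as C8-C2 with a bond order of 0.43 and C9-O5 with a bond order of 0.24. Beside them stand C8-C9 with a bond order of 1.32 and C2-O5 with a bond order of 1.43, the two bonds drawn double in the partners. C8-C2 has covered 43% of the way to its product bond order, and C9-O5 has covered 23% of the way to its product bond order. The two forming bonds have made 33% of their change in bond order on average. As to the position on the path, the blind forecast that the transition state would be central does not hold: the transition state is early.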